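Notes to self on a ring opening with a fork in it. Both paths start from one structure, `C[C@@:9]1(c2ccoc2)[CH:1]=[CH:6][C:5]1=O`, and they differ only in the alkene they end up with. Reading the drawing first: the ring has four carbons, C9, C1, C6 and C5. C9 carries a methyl group and a furan ring, and it is bonded to C1 and C5 inside the ring. C5 is the carbonyl carbon. C1 and C6 share the ring's carbon-carbon double bond.

Written out for the E-alkene, the step is `C[C@@:9]1(c2ccoc2)[CH:1]=[CH:6][C:5]1=O>>C/[C:9](c1ccoc1)=[CH:1]\[CH:6]=[C:5]=O`. C5-C9 breaks and the four-membered ring is gone. C1-C9 rises to a double bond. C6-C1 drops to a single bond. C5-C6 rises to a double bond, and C5 ends up as the middle carbon of a ketene unit, doubly bonded to C6 on one side and to oxygen on the other.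

The Z-alkene path changes the same bonds between the same atoms, and its product is `C/[C:9](=[CH:1]/[CH:6]=[C:5]=O)c1ccoc1`. Compare that with `C/[C:9](=[CH:1]\[CH:6]=[C:5]=O)c1ccoc1`. The difference lies around C1-C9. In the E-alkene, the ketene chain on C1 stands on the same side of that double bond as the methyl group. In the Z-alkene, it stands on the same side as the furan ring. The paths therefore go by these two names, and the bonds alone give no way to tell them apart.

Open questions: how far has C5-C9 come at each transition state, how high is each barrier, and which path comes out favoured?

Start with the bond that breaks. Bond orders are Wiberg bond orders in the IAO basis, at B3LYP-D3(BJ)/def2-SVP. On the E-alkene path, C5-C9 has made 60% of its change in bond order at the E-alkene transition state. On the Z-alkene path, C5-C9 has made 59% of its change in bond order at the Z-alkene transition state. Where does each saddle point stand along its path? In the calculation, the transition state is central in both paths.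

Now the heights of the two saddle points. Energies are given in electronic energy at ωB97M-V/def2-TZVP//B3LYP-D3(BJ)/def2-SVP in the gas phase, unless something else is named, and a barrier is counted from the reactant at its lowest located minimum. Setting the two paths side by side, from the E-alkene path to the Z-alkene path the barrier in electronic energy above the reactant at its lowest located minimum at ωB97M-V/def2-TZVP//B3LYP-D3(BJ)/def2-SVP in the gas phase goes up by 1.4 kcal/mol, from 27.6 kcal/mol to 29.0 kcal/mol. On the computed numbers, the E-alkene path is favoured over the Z-alkene path, of the paths computed.

What sets the two transition states apart? Take the breaking bond again: the share of its change in bond order that C5-C9 has made at the E-alkene transition state, 60%, and that at the Z-alkene transition state, 59%, are about the same.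

Next, the two ends of the paths, the ketene products. Here the reaction energy in electronic energy between the reactant and the product, each at its lowest located minimum at ωB97M-V/def2-TZVP//B3LYP-D3(BJ)/def2-SVP in the gas phase on the E-alkene path, -5.6 kcal/mol, and that on the Z-alkene path, -4.7 kcal/mol, are about the same.

One more pair of barriers belongs in these notes, from the level used for the geometries. The barrier in electronic energy above the reactant at its lowest located minimum at B3LYP-D3(BJ)/def2-SVP in the gas phase on the Z-alkene path, 24.7 kcal/mol, is higher than that on the E-alkene path, 22.6 kcal/mol.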